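`C[C:9]([CH:1]=[CH2:4])=[CH2:6].CO/[CH:5]=[CH:8]/[N+](=O)[O-]`

Two carbon-carbon bonds have to be made in this step: C4-C5 forms and C6-C8 forms. No bond is broken outright. In the diene `C=CC(=C)C`, written with labels as `C[C:9]([CH:1]=[CH2:4])=[CH2:6]`, C4 and C6 are the two methylene ends, C1 bears a hydrogen and C9 bears the methyl group. In the alkene `CO/C=C/[N+](=O)[O-]`, written with labels as `CO/[CH:5]=[CH:8]/[N+](=O)[O-]`, C5 carries the methoxy group and C8 carries the nitro group. As the ends join, C4-C1 drops to a single bond, C9-C6 drops to a single bond and C5-C8 drops to a single bond, while C1-C9 rises to a double bond. The product `CO[C@@H]1CC=C(C)C[C@H]1[N+](=O)[O-]` is a cyclohexene with the methoxy and nitro groups on neighbouring ring carbons. At the transition state the reacting atoms form a ring of six atoms, and the arrangement is exo.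

How high is the saddle point of this step, and from where is that height counted? What do other levels of theory give for the same geometries, and what does a continuum solvent do to the number? An energy needs a convention, and here the level is ωB97M-V/def2-TZVP//B3LYP-D3(BJ)/def2-SVP in the gas phase and the energies are given in electronic energy, unless something else is named; a barrier is counted from the separated molecules. For the saddle point the calculation finds a barrier of 23.5 kcal/mol in electronic energy above the separated molecules at ωB97M-V/def2-TZVP//B3LYP-D3(BJ)/def2-SVP in the gas phase.

The starting point of the count comes next. The two partners form a complex on the way to the saddle point, and that complex is a zero of its own. Counted from it, the same saddle point has a barrier of 25.7 kcal/mol in electronic energy above the complex of the two partners at ωB97M-V/def2-TZVP//B3LYP-D3(BJ)/def2-SVP in the gas phase. As to the distance between the two zeros, counted from the complex of the two partners the barrier in electronic energy at B3LYP-D3(BJ)/def2-SVP in the gas phase is 3.9 kcal/mol higher than counted from the separated molecules. The depth of the complex is no sharp number here: in a double-zeta basis close partners borrow each other's basis functions, and that lowers both the complex and the transition state by a few kcal/mol against the separated molecules.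

The level of theory is the second thing that can be varied, with the geometries left untouched. Set side by side, the barrier in electronic energy above the separated molecules in the gas phase, always with the saddle point and the minima on both sides as optimised at B3LYP-D3(BJ)/def2-SVP, comes to 16.4 kcal/mol at B3LYP-D3(BJ)/def2-SVP, 26.3 kcal/mol at B3LYP/6-31G(d), 20.1 kcal/mol at M06-2X/6-311+G(d,p), 17.9 kcal/mol at PBE0-D3(BJ)/def2-TZVP and 23.5 kcal/mol at ωB97M-V/def2-TZVP. Each value can also be read as a shift. In the computed energies, going from B3LYP-D3(BJ)/def2-SVP to B3LYP/6-31G(d)//B3LYP-D3(BJ)/def2-SVP, in electronic energy in the gas phase, raises the barrier, counted from the separated molecules, by 10.0 kcal/mol. For the next functional, going from B3LYP-D3(BJ)/def2-SVP to M06-2X/6-311+G(d,p)//B3LYP-D3(BJ)/def2-SVP, in electronic energy in the gas phase, raises the barrier, counted from the separated molecules, by 3.7 kcal/mol. For the third, going from B3LYP-D3(BJ)/def2-SVP to PBE0-D3(BJ)/def2-TZVP//B3LYP-D3(BJ)/def2-SVP, in electronic energy in the gas phase, raises the barrier, counted from the separated molecules, by 1.5 kcal/mol.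

The medium comes last, with two solvents and two continuum models for each. For acetonitrile, going from the gas phase to a conductor-like polarizable continuum model of acetonitrile at B3LYP-D3(BJ)/def2-SVP, in electronic energy, raises the barrier, counted from the separated molecules, by 1.1 kcal/mol. With the other model of that solvent, going from the gas phase to the SMD (solvation model based on density) continuum model of acetonitrile at B3LYP-D3(BJ)/def2-SVP, in electronic energy, moves the barrier, counted from the separated molecules, by 0.7 kcal/mol, which counts as about the same. For toluene, going from the gas phase to a conductor-like polarizable continuum model of toluene at B3LYP-D3(BJ)/def2-SVP, in electronic energy, moves the barrier, counted from the separated molecules, by 0.7 kcal/mol, which counts as about the same. Finally, going from the gas phase to the SMD (solvation model based on density) continuum model of toluene at B3LYP-D3(BJ)/def2-SVP, in electronic energy, moves the barrier, counted from the separated molecules, by 0.7 kcal/mol, which counts as about the same.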